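Which groups sit on the reacting atoms of `C[C:3]#[N+:1][CH2-:4].C/[N:9]=[CH:7]/CC(F)(F)F>>C[C:3]1=[N:1][CH2:4][N:9](C)[C@@H:7]1CC(F)(F)F`?

The step drawn here, read from left to right, is a 1,3-dipolar cycloaddition of a nitrile ylide to an imine.

What does each partner bring? The nitrile ylide `C[C:3]#[N+:1][CH2-:4]` carries a methyl group on C3. Its other end, C4, is a methylene group with the formal negative charge, and N1, with the formal positive charge, stands between the two carbons, joined to C3 by a triple bond. The imine `C/[N:9]=[CH:7]/CC(F)(F)F` has a methyl group on N9 and a trifluoroethyl group on C7, and these two groups are drawn trans across C7-N9.

Which atoms meet? The methyl-bearing end of the ylide meets the carbon of the imine, and the methylene end meets the nitrogen of the imine. Two bonds form: C3-C7 and C4-N9.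

What stands on the product side? The product `C[C:3]1=[N:1][CH2:4][N:9](C)[C@@H:7]1CC(F)(F)F` is one neutral molecule with a five-membered ring. Its ring atoms are C3, N1, C4, N9 and C7, and C4 stands between the two ring nitrogens.

What is gone from the left side? C7-N9 drops to a single bond. The triple bond at N1 is drawn as a double bond on the product side, and both formal charges have disappeared. C7, bearing the trifluoroethyl group, is a stereocentre in the product, drawn as one enantiomer.

Throughout this class two molecules become one; for both reaction energies the reactant side's energy is taken off the product side's: a difference between the separate, relaxed molecules of the two sides; the level is B3LYP-D3(BJ)/def2-SVP in the gas phase, for geometries and harmonic frequencies too; each species counts as an ideal gas at 1 atm, 298.15 K.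

In electronic energy the reaction energy is -62.9 kcal/mol, in free energy -43.1 kcal/mol: this step's correction comes to +19.8 kcal/mol.

By itself the entropy term is +15.4 kcal/mol: of two molecules' translation and rotation only one molecule's is left in the product; zero-point energy and thermal enthalpy make up the other +4.4 kcal/mol of the correction.

Taking every class together, over 22,021 computed steps in which two molecules become one, none larger than 28 non-hydrogen atoms, the middle one of the corrections is +18.1 kcal/mol; four in five stay between +16.1 kcal/mol and +19.7 kcal/mol; for a similar step of a class not counted here: add 18.1 kcal/mol to its electronic reaction energy; margin 2.0 kcal/mol. The margin is too narrow for some kinds of joining, though, whose correction is only about 15 kcal/mol.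

The 45 steps counted for this class have their median correction at +19.3 kcal/mol, and four in five of the corrections lie between +18.7 kcal/mol and +20.1 kcal/mol; this step's own correction lies inside that range.

The finer rule puts the reaction energy in free energy of a further step of the class at its electronic reaction energy plus 19.3 kcal/mol, margin 0.8 kcal/mol, that range's farthest reach from its median; both margins are on the correction between the two kinds of energy, neither on the level's own error.

Worked on this step, the rule by the count of molecules gives -44.8 kcal/mol; computed: -43.1 kcal/mol; 1.7 kcal/mol apart, inside the count's margin of 2.0 kcal/mol.

The class's rule, worked likewise: -62.9 kcal/mol plus 19.3 kcal/mol gives -43.6 kcal/mol, 0.5 kcal/mol from the computed -43.1 kcal/mol, inside the class's margin of 0.8 kcal/mol; of the two the class's rule lands nearer.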